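`C=C/[CH:1]=[N+:2](/C)[O-:3].FC(F)[C:8]#[CH:6]>>C=C[C@H:1]1[N:2](C)[O:3][CH:6]=[C:8]1C(F)F`

`C/[N+:2]([O-:3])=[CH:1]/C1CC1.FC(F)[C:8]#[CH:6]>>C[N:2]1[O:3][CH:6]=[C:8](C(F)F)[C@@H:1]1C1CC1`

The pair shown is made of two reactions of a single class: from left to right as drawn, a 1,3-dipolar cycloaddition of a nitrone to an alkyne each time.

Both the vinyl member and the cyclopropyl member start from the same alkyne and the same nitrone core. The left-hand side of each holds two separate molecules. The alkyne has the triple bond C8-C6, with a hydrogen on C6 and a difluoromethyl group on C8. The nitrone has the double bond C1-N2, and N2 also carries a methyl group and O3; N2 bears a formal plus charge and O3 a formal minus charge. The right-hand side of each holds one molecule, built on a five-membered ring of C1, N2, O3, C6 and C8. Two bonds are new there: C1-C8 forms and O3-C6 forms. As drawn, no bond is lost outright: C1-N2 drops to a single bond, C8-C6 drops to a double bond, and the formal charges are gone. The one group changed is the substituent on C1: a vinyl group in the vinyl member, a cyclopropyl group in the cyclopropyl member. On the left-hand side it sits on C1, a carbon of the double bond to N2. On the right-hand side it is still on C1, which now carries the new bond to C8.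

The four reaction energies are electronic energies, computed for the gas phase; the four numbers rest on the structures optimised at B3LYP-D3(BJ)/def2-SVP; one definition serves both members: right-hand side less left-hand side, taken between the separate, relaxed molecules of the two sides; two reaction energies within 1.0 kcal/mol of each other are too close to call; otherwise the more negative one is named as the lower.

At B3LYP-D3(BJ)/def2-SVP the vinyl member shows a reaction energy of -49.0 kcal/mol, the cyclopropyl member one of -55.6 kcal/mol; the difference comes to 6.6 kcal/mol, and the lower value belongs to the cyclopropyl member.

The vinyl member has a reaction energy of -50.9 kcal/mol at ωB97M-V/def2-TZVP, the cyclopropyl member one of -54.8 kcal/mol; the cyclopropyl member's reaction energy is the lower of the two, by 3.9 kcal/mol.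

The cyclopropyl member's reaction energy less the vinyl member's equals the energy of an exchange on paper, in which the cyclopropyl member's reaction runs forwards and the vinyl member's backwards.

Between B3LYP-D3(BJ)/def2-SVP and ωB97M-V/def2-TZVP the shifts in reaction energy are -1.9 kcal/mol for the vinyl member, +0.8 kcal/mol for the cyclopropyl member; the difference was -6.6 kcal/mol and becomes -3.9 kcal/mol: a change of 2.7 kcal/mol.

For 293 pairs from 297 reactions of the class, 0.7 kcal/mol is the median size of a difference's change, 0.9 kcal/mol that of a reaction energy's shift; in eight pairs out of ten the change is 1.9 kcal/mol or less; 188 pairs can be ranked at B3LYP-D3(BJ)/def2-SVP, and at ωB97M-V/def2-TZVP the ranking is unchanged in 174, reversed in none and lost, as too close, in 14; that count includes this pair.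

Given a further pair from this class, take the difference at ωB97M-V/def2-TZVP to be its value at B3LYP-D3(BJ)/def2-SVP: within 1.9 kcal/mol of that value eight times out of ten; of the 188 ranked pairs the ranking survives in 174; for a single reaction energy the median shift is 0.9 kcal/mol, above the difference's 0.7 kcal/mol yet under two times that; whether either level is right in itself, these counts do not say.

Carried over unchanged, this pair's difference would be off by 2.7 kcal/mol, outside the 1.9 kcal/mol allowed; the cyclopropyl member stays the lower member, at B3LYP-D3(BJ)/def2-SVP and at ωB97M-V/def2-TZVP.

How often such an estimate holds was counted on some computed cases of the class; for further cases it may hold less often.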